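Both reactions join a butadiene to the same five-membered lactone, `O=C1[CH:9]=[CH:8]CO1`, whose ring alkene is C8-C9; C9 is the carbon attached to the carbonyl group and C8 is attached to the ring methylene. The dienes are `[CH2:6]=[CH:1]/[CH:2]=[CH:5]/[N+](=O)[O-]` and `[CH2:6]=[CH:1]/[CH:2]=[CH:5]/C`. The one change sits on C5, a diene terminus that itself receives a new bond: a nitro group in one member, a methyl group in the other. The other terminus, C6, is an unsubstituted methylene end in both. As drawn, C6-C8 forms and C5-C9 forms, giving a fused bicyclic product, here `O=C1OC[C@H]2CC=C[C@H]([N+](=O)[O-])[C@@H]12` and `C[C@@H]1C=CC[C@H]2COC(=O)[C@H]21`. The reacting atoms make a ring of six at the transition state, and both paths are exo.

The forecaster reasoned that the carbonyl group drains electron density from the ring alkene and that such a partner would react best with an electron-rich diene. It reasoned that the methyl group would act as a mild donor and would raise the occupied frontier orbital of the diene. The nitro group was expected to pull density out of the diene and to leave two electron-poor partners with no close orbital pairing. The forecaster assumed that the spatial demands of the two groups at C5 would be alike. The forecaster concluded that the methyl member would have the clearly lower barrier.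

For all energies, barriers are counted from the separated molecules; unless something else is named they are given in electronic energy, in the gas phase, at ωB97M-V/def2-TZVP//B3LYP-D3(BJ)/def2-SVP. On the ordering of the two members, the blind forecast that the methyl member would have the lower barrier holds: the barrier in electronic energy above the separated molecules at ωB97M-V/def2-TZVP//B3LYP-D3(BJ)/def2-SVP in the gas phase for the nitro member, 23.1 kcal/mol, is higher than that for the methyl member, 19.1 kcal/mol. The blind forecast of 4.0 kcal/mol for the gap by which the methyl member would lie below the other, both barriers taken in electronic energy above the separated molecules at ωB97M-V/def2-TZVP//B3LYP-D3(BJ)/def2-SVP in the gas phase, came out exactly right, which counts as a hit. From one member to the other, the barrier in electronic energy above the separated molecules at ωB97M-V/def2-TZVP//B3LYP-D3(BJ)/def2-SVP in the gas phase of the nitro member lies 4.0 kcal/mol above that of the methyl member.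

The two transition states can now be set side by side; charges are IAO charges and bond orders are Wiberg bond orders in the IAO basis, at B3LYP-D3(BJ)/def2-SVP. In the optimised structures, the transition state is early in both members. The two members are about the same in the mean share of their change in bond order that the two forming bonds have made, the charge on C5 and the charge on C8, all at the transition state. The varied group stands on C5, and the atom that bonds to C5 is C9. There, the charge on C9 at the transition state of the nitro member, -0.20 e, is more positive than that at the transition state of the methyl member, -0.23 e. At the unsubstituted terminus the calculation finds a charge of -0.24 e on C6 at the transition state of the nitro member and a charge of -0.26 e on C6 at the transition state of the methyl member. As to how evenly the six bonds change, the synchronicity at the transition state of the nitro member, 0.85, is larger than that at the transition state of the methyl member, 0.78. Where the step ends is the next question: the reaction energy in electronic energy between the separate, relaxed molecules of the two sides at ωB97M-V/def2-TZVP//B3LYP-D3(BJ)/def2-SVP in the gas phase for the methyl member, -41.9 kcal/mol, is higher than that for the nitro member, -44.5 kcal/mol. With the energies of the geometry optimisation itself, the barrier in electronic energy above the separated molecules at B3LYP-D3(BJ)/def2-SVP in the gas phase for the methyl member, 11.8 kcal/mol, is lower than that for the nitro member, 15.9 kcal/mol.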